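`CO[C:7]1=[C:3](Cl)[CH2:1][N:9]=[N:8][CH2:6]1>>CO[C:7]([C:3](Cl)=[CH2:1])=[CH2:6].[N:9]#[N:8]`

`CO[C:7]1=[C:3](C=O)[CH2:1][N:9]=[N:8][CH2:6]1>>CO[C:7]([C:3](C=O)=[CH2:1])=[CH2:6].[N:9]#[N:8]`

As drawn, from left to right, either reaction is a retro-Diels-Alder loss of dinitrogen from a 3,6-dihydropyridazine to a diene.

The chloro member carries a chlorine atom on C3, and the formyl member carries a formyl group on the same atom; every other atom of the two reactants is the same. Each reactant is a six-membered ring with two adjacent nitrogen atoms. Round the ring, C3 is joined to the methylene carbon C1, C1 to N9, N9 by a double bond to N8, N8 to the methylene carbon C6, C6 to C7, and C7 by a double bond back to C3. C7 bears a methoxy group. In both reactions C1-N9 and C6-N8 break, and no bond forms between atoms that were unconnected. C1-C3 and C7-C6 each rise to a double bond, C3-C7 drops to a single bond, and N8-N9 rises to a triple bond. The changed group stands on C3, which keeps all its neighbours and is bonded directly to C1, an atom whose bond to nitrogen breaks. The products are dinitrogen, formed from N8 and N9, and an open-chain diene with methylene ends at C1 and C6, bearing the methoxy group on C7 and the chlorine atom or the formyl group on C3.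

A barrier means, for both members, the height above the reactant at its lowest located minimum; gaps of 1.0 kcal/mol or less are left uncalled; the geometries come from B3LYP-D3(BJ)/def2-SVP for both kinds of energy, the harmonic frequencies from the same level; every barrier below is computed at B3LYP-D3(BJ)/def2-SVP in the gas phase; for the free energies every molecule counts as an ideal gas at 1 atm and 298.15 K.

In electronic energy, the chloro member has a barrier of 11.3 kcal/mol and the formyl member one of 9.5 kcal/mol; the gap is 1.8 kcal/mol, and the lower barrier is the formyl member's.

In free energy the calculation gives 10.0 kcal/mol for the chloro member and 8.1 kcal/mol for the formyl member; the gap is 1.9 kcal/mol, and the lower barrier is the formyl member's.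

Between electronic energy and free energy the two barriers move by -1.3 kcal/mol (the chloro member) and -1.4 kcal/mol (the formyl member): the gap (the formyl member's barrier less the chloro member's) goes from -1.8 kcal/mol to -1.9 kcal/mol and so moves by 0.1 kcal/mol.

Taking the counted pairs of the class together, 315 pairs of 253 reactions, 1.8 kcal/mol is the median size of a barrier's move and 0.4 kcal/mol that of a gap's; eight of ten gaps move by 0.7 kcal/mol or less; counted over the 144 pairs whose gap is called in electronic energy: the same order in free energy in 120, the other order in none, too close to call in 24; the count takes in this pair too.

With a further pair of the class in view, what the gap is in electronic energy serves as the estimate in free energy, and eight of ten stay within 0.7 kcal/mol of that; against a gap's 0.4 kcal/mol, a barrier's own median move is 1.8 kcal/mol: twice as much or more; how true the harmonic treatment is lies outside these numbers.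

The gap of this pair moves by 0.1 kcal/mol, which lies within the 0.7 kcal/mol that covers eight cases of ten; the formyl member has the lower barrier in electronic energy and in free energy alike: the order holds.

How often such an estimate holds was counted on some computed cases of the class; for further cases it may hold less often.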